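`C[C:7](=[O:2])[O:4][CH2:8][CH2:9]c1ccc(C#N)cc1`

Which bonds have to be made and broken at H9, O2, O4, C8 and C9? Read them off the labels in this reaction: `C[C:7](=[O:2])[O:4][CH2:8][CH2:9]c1ccc(C#N)cc1>>C[C:7]([OH:2])=[O:4].N#Cc1ccc([CH:9]=[CH2:8])cc1`.

As drawn, from left to right, this step is an ester pyrolysis (syn elimination of an acid from a carboxylic or carbonic ester).

Start with what you have on the left. The reactant `C[C:7](=[O:2])[O:4][CH2:8][CH2:9]c1ccc(C#N)cc1` is an acetate ester. C7 is its carbonyl carbon: it carries a methyl group, a double bond to O2 and a single bond to O4. O4 links C7 to C8, a methylene carbon, and C8 is joined to C9, a second methylene carbon. C9 carries H9, one other hydrogen and a benzene ring, and that ring bears a cyano group at the position opposite C9.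

What has to change? H9-O2 forms. H9-C9 breaks, and C8-O4 breaks. C9-C8 rises to a double bond, O4-C7 rises to a double bond, and C7-O2 drops to a single bond. Can you trace the circuit these changes make? Count it round: at the saddle point the reacting atoms H9, O2, C7, O4, C8 and C9 form a ring of six atoms. The methyl group on C7 and the cyano group appear unchanged on the right.

And what do you hold at the end? You hold two molecules. In `C[C:7](=[O:4])[OH:2]`, acetic acid, O2 and H9 are a new hydroxyl group on C7, and O4 is the carbonyl oxygen. In `[CH2:8]=[CH:9]c1ccc(C#N)cc1`, a styrene, the new vinyl group is made of C9, which bears the ring and one hydrogen, and C8, which bears two hydrogens.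

In this class one molecule passes through the saddle point; level, geometries and harmonic frequencies: B3LYP-D3(BJ)/def2-SVP, gas phase; both barriers count from the reactant at its lowest located minimum. Added here is the change in zero-point energy, the energy that a molecule's vibrations keep even at absolute zero. A correction of -4.5 kcal/mol leads from 43.8 kcal/mol in electronic energy to 39.3 kcal/mol with zero-point energy. Over 208 counted reactions of the class: a median of -4.7 kcal/mol, -5.1 kcal/mol to -4.2 kcal/mol for four in five. For a further reaction of the class: its electronic barrier less 4.7 kcal/mol, margin 0.5 kcal/mol: enough in at least four of five counted reactions. Here: 43.8 kcal/mol less 4.7 kcal/mol leaves 39.1 kcal/mol, against 39.3 kcal/mol computed: 0.2 kcal/mol apart, inside the margin.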